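How do I think through this step, `c12c(CC[C@H:6]1c1[nH]ccn1)c(COC)ccc2.c1c2C([N:7]([O:3])C(c2ccc1)=O)=O>>C1C[C:6](c2c1c(COC)ccc2)c1ncc[nH]1.[OH:3][N:7]1C(=O)c2ccccc2C1=O`, and how high is its barrier?

Let us begin with the drawn structures and leave the energies for later. The substrate has a five-membered carbon ring fused to a benzene ring, and that benzene ring bears a methoxymethyl group. C6 is a member of the fused ring. It carries H6, and it is bonded to a carbon of the benzene ring and to the imidazole carbon that lies between the two ring nitrogens. In the phthalimide oxyl, O3 sits on N7, and N7 is bonded to both carbonyl carbons. O3 carries no hydrogen on the left of the arrow and carries the former H6 on the right.

Reading across the arrow, C6-H6 breaks and H6-O3 forms. In kind, the step is a hydrogen atom transfer to the phthalimide N-oxyl radical.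

Now the open questions. How long are these two bonds at the saddle point? The saddle point has lengths of 1.30 Å for H6-O3 and 1.26 Å for C6-H6. Beside that picture stand a C6-H6 distance of 1.09 Å at the reactant end and an H6-O3 distance of 0.97 Å at the path's product end.

What about N7-O3, drawn as a single bond on both sides of the arrow? The calculation gives N7-O3 measuring 1.25 Å in the path's first minimum, an N7-O3 distance of 1.31 Å at the saddle and an N7-O3 distance of 1.36 Å at the product end of the path.

Now we can turn to the energies, and here is the convention for them: counting starts at the complex of both partners, in gas-phase electronic energy. The structures and energies stem from the neural network potential OrbMol v2. The potential approximates ωB97M-V/def2-TZVPD. Electronic energies were corrected by a small network trained on related steps at the potential's target DFT level.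

So how high is the barrier you asked about? This hydrogen transfer has an 18.6 kcal/mol barrier. The barrier starts from one arrangement and conformer of the partners, and a lower one may exist.

And where does the step end? On the product side, the calculation places it at a -8.3 kcal/mol reaction energy from one end of the path to the other, where the products stay together as one complex. Zero-point energy is missing from the electronic energies, while a hydrogen moves in this step.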